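The methoxy member: `CO[C-:1]([CH:4]=[CH2:8])[N+:6]#[C:3]C>>CO[C:1]1=[CH:4][CH2:8][C:3](C)=[N:6]1`. The 4-cyanophenyl member: `C[C:3]#[N+:6][C-:1](c1ccc(C#N)cc1)[CH:4]=[CH2:8]>>C[C:3]1=[N:6][C:1](c2ccc(C#N)cc2)=[CH:4][CH2:8]1`. One class holds both reactions shown: taken from left to right as drawn, either one is a 1,5-electrocyclisation of a C-vinyl nitrile ylide.

One change separates the two reactions: the group on C1, a methoxy group in the methoxy member and a 4-cyanophenyl group in the 4-cyanophenyl member. On the left-hand side of each stands an open-chain ylide. C1 carries the formal negative charge and N6 the formal positive charge; C1 is bonded to N6 and to the vinyl unit made of C4 and C8, and N6 is triple-bonded to C3, which carries a methyl group. On the right-hand side stands a neutral five-membered ring with one nitrogen atom in it. The new bond is C3-C8, a single bond that closes the ring. C1-C4 rises to a double bond, C4-C8 drops to a single bond, and the triple bond between C3 and N6 is a double bond on the right-hand side. No pair of bonded atoms comes apart; what is gone are the two formal charges. On each side the methoxy group is attached to C1 through its oxygen, the 4-cyanophenyl group through a ring carbon. The changed group therefore sits on an atom whose bonds change, at one end of C1-C4, and C3 and C8, the ends of the new bond, lie further off.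

Which member has the lower, that is the more negative, reaction energy is said only for differences above 1.0 kcal/mol; either member's reaction energy is a difference between the reactant and the product, each at its lowest located minimum: right-hand side less left-hand side; what is compared throughout is the electronic reaction energy in the gas phase; reactants and products keep the structures optimised at B3LYP-D3(BJ)/def2-SVP, at whichever level their energy is computed.

At B3LYP/def2-SVP the reaction energy of the methoxy member is -44.9 kcal/mol and that of the 4-cyanophenyl member -42.0 kcal/mol: the methoxy member is lower in reaction energy by 2.9 kcal/mol.

At B3LYP-D3(BJ)/def2-SVP, -45.8 kcal/mol is computed as the reaction energy of the methoxy member, -42.5 kcal/mol as that of the 4-cyanophenyl member; the methoxy member's reaction energy is the lower of the two, by 3.3 kcal/mol.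

The difference, the 4-cyanophenyl member's reaction energy less the methoxy member's, is what a formal exchange would cost or give: the 4-cyanophenyl member's reaction forwards together with the methoxy member's backwards.

Putting B3LYP-D3(BJ)/def2-SVP in place of B3LYP/def2-SVP shifts the methoxy member's reaction energy by -0.9 kcal/mol and the 4-cyanophenyl member's by -0.5 kcal/mol; the difference was +2.9 kcal/mol and becomes +3.3 kcal/mol: a change of 0.4 kcal/mol.

In this class, where 112 pairs of 98 reactions are counted, a reaction energy shifts by 0.9 kcal/mol in the median, a difference by 0.5 kcal/mol (sizes only); eight in ten differences change by 1.0 kcal/mol at most; for the 85 pairs that can be ranked at B3LYP/def2-SVP, the ranking at B3LYP-D3(BJ)/def2-SVP is the same in 77, reversed in none and too close to call in 8; that count includes this pair.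

Looking ahead to the next pair of this class, estimate the difference at B3LYP-D3(BJ)/def2-SVP by the one at B3LYP/def2-SVP; eight times out of ten the two lie within 1.0 kcal/mol; of the 85 ranked pairs the ranking survives in 77; for a single reaction energy the median shift is 0.9 kcal/mol, above the difference's 0.5 kcal/mol yet under two times that; the 1.0 kcal/mol reflects how the differences scatter, not how accurate either level is.

The rule, applied to this pair, misses by 0.4 kcal/mol, within the 1.0 kcal/mol allowed; at B3LYP/def2-SVP as at B3LYP-D3(BJ)/def2-SVP, the lower reaction energy belongs to the methoxy member.

How often such an estimate holds was counted on some computed cases of the class; for further cases it may hold less often.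

On the same geometries the more reliable ωB97M-V/def2-TZVP gives reaction energies of -54.4 kcal/mol for the methoxy member and -52.1 kcal/mol for the 4-cyanophenyl member.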